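What could the forecaster see? The two drawn structures, the list of changing bonds, the method and the medium. What not? Any number from the calculation. I keep that in mind and read the structures myself.

The reactant is `C[C:7]1=[C:8](O)[C@H:2](C)[C@H:3]1N`. I count a ring of four carbons: C7, C8, C2 and C3. C7 and C8 share the ring double bond. C8 bears the hydroxyl group and C7 a methyl group. C2 bears a methyl group and C3 the amino group. The product is `C[C:7](=[CH:3]/N)/[C:8](O)=[CH:2]\C`, an open chain. C3-C2 breaks. C8-C2 rises to a double bond. C7-C3 rises to a double bond. C8-C7 drops to a single bond. The reacting atoms form a ring of four at the transition state.

Now the forecast. The forecaster reasoned that this is an electrocyclic opening of a cyclobutene. It reasoned, mistakenly, that the amino group and the methyl group on the breaking bond both rotate outward; the drawn product has both turned inward. The forecaster thought an outward amino group to be among the strongest barrier-lowering influences in this family. In the forecaster's view the hydroxyl group would stabilise the delocalised transition state, and the methyl groups would help mildly in the same direction. The forecaster concluded that the barrier should lie clearly under that of the unsubstituted ring. On position, the forecaster argued that a product below the reactant would keep the transition state from being late. It reasoned that the bond would have to stretch well before the new pi system could take over, so it expected a central transition state. The breaking bond was expected to be stretched accordingly beyond a normal single bond.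

I note that picture and turn to the saddle point. One note on definitions: bond orders are Wiberg bond orders in the IAO basis and charges are IAO charges, at B3LYP-D3(BJ)/def2-SVP on the data set's geometries. For the breaking bond the calculation gives C3-C2 measuring 2.27 Å at the transition state and a C3-C2 bond order of 0.50. On its progress: C3-C2 has made 49% of its change in bond order. Around the rest of the ring the calculation gives a C8-C2 bond order of 1.26, a C7-C3 bond order of 1.24 and a C8-C7 bond order of 1.50. At the two ends of the breaking bond it finds C2 with a charge of -0.22 e and C3 with a charge of 0.03 e.

Next I need energies. The convention comes before them: what follows is electronic energy at B3LYP-D3/TZVP in the gas phase wherever nothing else is named, with each barrier counted from the reactant as the data set optimised it on its own. The RGD1 data set gives the energies, at B3LYP-D3/TZVP; ours, on the set's geometries, are the bond orders and charges, at B3LYP-D3(BJ)/def2-SVP; the set assigned the saddle point to this reaction with a trained classifier, and it reports no path followed from it at a DFT level. The data set lists this step in the opposite direction: the side told here as the reactant is the one that it lists as the product, and the barrier told here is counted from the data set's own energies of the saddle point and of that side. How high is the climb? The calculation gives a 42.4 kcal/mol barrier in electronic energy at B3LYP-D3/TZVP in the gas phase (above the reactant as the data set optimised it on its own). Between the two sides it gives a reaction energy in electronic energy at B3LYP-D3/TZVP in the gas phase (between the molecules of the two sides, each as the data set optimised it on its own) that comes to -12.0 kcal/mol. For the way back it gives a 54.4 kcal/mol reverse barrier in electronic energy at B3LYP-D3/TZVP in the gas phase (above the product as the data set optimised it on its own).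

Now item by item. On the breaking bond's length: the blind forecast of 2.15 Å for C3-C2 at the transition state is 0.12 Å shorter than the calculated value and counts as a hit. On the position of the transition state: the blind forecast that the transition state would be central holds: the transition state is central. On the barrier: the blind forecast of 25.0 kcal/mol for the barrier in electronic energy at B3LYP-D3/TZVP in the gas phase (above the reactant as the data set optimised it on its own) lies 17.4 kcal/mol under the calculated value.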